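The bonds to be made and broken are named by the atom labels of the reaction `C/[N+:4]([O-:1])=[CH:3]/C1CC1.C1[CH:6]=[CH:9]1>>C[N:4]1[O:1][C@@H:9]2C[C@@H:6]2[C@H:3]1C1CC1`. As drawn, from left to right, this step is a 1,3-dipolar cycloaddition of a nitrone to an alkene. The bonds to be made are C3-C6 and O1-C9, and none breaks outright. C3-N4 drops to a single bond, and C6-C9 drops to a single bond as well. In the nitrone, N4 bears a formal positive charge and a methyl group, and it is bonded to O1, which bears a formal negative charge. C3 carries one hydrogen and a cyclopropyl group. In the alkene, cyclopropene, C6 and C9 each carry one hydrogen, and a methylene group bonded to both completes the three-membered ring. The product has no formal charges. Its five-membered ring holds O1, N4, C3, C6 and C9 and shares C6-C9 with a three-membered ring. C3, C6 and C9 are stereocentres as drawn. At the saddle point the reacting atoms form a ring of five atoms, and the arrangement is endo: the methylene group bonded to both C6 and C9 points to the side of N4, the middle atom of the dipole. The zero of every barrier is the separated molecules; a solvent model enters by single points alone, on the geometries optimised in the gas phase; the level is B3LYP-D3(BJ)/def2-SVP throughout, and the kind of energy is electronic. For this step a barrier of 3.7 kcal/mol in the gas phase stands beside one of 5.2 kcal/mol in a conductor-like polarizable continuum model of toluene: the change of medium shifts the barrier by +1.5 kcal/mol. In the class as counted, 489 steps, a median shift of +1.6 kcal/mol is found, and a span of +0.9 kcal/mol to +2.4 kcal/mol for eight of ten; this step belongs to those counted and lies within that span. Where a further step of this class comes in, add 1.6 kcal/mol to the value in the gas phase, and the result estimates that step's barrier in the conductor-like model of toluene, in most cases within 0.8 kcal/mol (so far does the span reach from its median); the margin tells how well the one medium's barrier can stand in for the other's, nothing on the continuum model's accuracy. Worked through for this step, 3.7 kcal/mol plus 1.6 kcal/mol equals 5.3 kcal/mol, beside 5.2 kcal/mol computed in the conductor-like model of toluene, so that 0.1 kcal/mol lies between the two, inside the margin; the barrier in the gas phase, left as it is, lies 1.5 kcal/mol from the value computed in the conductor-like model of toluene.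

How often such an estimate holds was counted on some computed cases of the class; for further cases it may hold less often.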